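How far along its path does the saddle point of `FC(F)[C:4]1=[CH:3][CH2:5][CH2:2]1>>FC(F)[C:4]([CH:3]=[CH2:5])=[CH2:2]` lie, and does this step go with its class?

Let us take the bonds one at a time, slowly. C5-C2 breaks, and it is the one connection lost outright. C5-C3 rises to a double bond. C4-C2 rises to a double bond. C3-C4 drops to a single bond. No pair of atoms that stands apart in the reactant ends up bonded in the product, so nothing is marked as a new connection: three of the four bonds stay between the same atoms and change only their order.

As drawn, from left to right, this step is an electrocyclic ring opening of a cyclobutene.

Now read the reactant atom by atom. It is `FC(F)[C:4]1=[CH:3][CH2:5][CH2:2]1`, a ring of four carbons that runs C4, C3, C5, C2 and closes from C2 back to C4. C4 and C3 carry the double bond of the ring. C3 holds one hydrogen. C5 and C2 are methylene carbons with two hydrogens each. C4 holds no hydrogen; it carries the difluoromethyl group, a carbon with two fluorine atoms and one hydrogen. That group stands on a carbon of the double bond, and it is bonded to neither end of the breaking bond. C4 is the neighbour of C2, whereas the neighbour of C5 is C3, which bears hydrogen alone.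

The product is `FC(F)[C:4]([CH:3]=[CH2:5])=[CH2:2]`, and it has no ring. Its four carbons form an open chain that runs C2, C4, C3, C5, with a double bond at each end of that chain. C2 and C5 have become the two methylene ends, and C3 keeps its one hydrogen. C4 keeps the difluoromethyl group, now on an inner carbon of the chain. Every hydrogen and fluorine stays on its carbon.

A count of the links among the four carbons makes a useful check. The reactant has four, one of them double; the product has three, two of them double. The atoms to watch along the path are C5 and C2, the two ends of the bond that breaks.

A bond's progress is the share made of its change in Wiberg bond order from end to end of the path; the energies, electronic, in the gas phase, at B3LYP-D3(BJ)/def2-SVP, count from the minimum at the reactant end of the path. The barrier comes to 36.0 kcal/mol, the reaction energy to -7.2 kcal/mol. The saddle point has C5-C2 at 2.16 Å (bond order 0.62). 42%: so far the breaking bond has come at the saddle point; over 210 steps of the class, computed alike, the median is 45%, and the middle eight tenths run from 41% to 49%: this step lies at the lower edge of that span, within a point of its end. Halved at the median of their reaction energies, -9.5 kcal/mol, these steps show a median of 46% at the saddle points of the more downhill half and of 43% in the other half: 3 points apart, the more downhill half the further along, but step by step no tie bears it out (a correlation of +0.08 between reaction energy and progress): in this class the two halves do not part clearly; this step is of the less downhill half. Three classes, computed alike and ordered by their median reaction energies, each with that median and, behind it, the median of how far the bonds have come at its saddle points: a 1,3-dipolar cycloaddition of an azimine to an alkyne, 158 steps: -51.5 kcal/mol, 30%; a [2+2] cycloaddition of a ketene with a carbonyl compound to a beta-lactone, 342 steps: -30.7 kcal/mol, 34%; this step's class, 210 steps: -9.5 kcal/mol, 45%. Within 4 points of the median of this step's class: there lie eight of ten or more of its steps, and so much a next step of the class has to allow for.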